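The bonds to make in `CC(=O)[C:4](C)=[N+:5]=[N-:2].N#C[C:6]#[C:1]C#N>>CC(=O)[C@:4]1(C)[N:5]=[N:2][C:1](C#N)=[C:6]1C#N` are C4-C6 and N2-C1. The step drawn here, read from left to right, is a 1,3-dipolar cycloaddition of a diazo compound to an alkyne.

On the left sits the diazo compound `CC(=O)[C:4](C)=[N+:5]=[N-:2]`, where C4 carries a methyl group and an acetyl group and is double-bonded to N5. N5 bears a formal plus charge, and the terminal N2 a formal minus charge. The partner `N#C[C:6]#[C:1]C#N` is an alkyne: C6 and C1 are joined by a triple bond, and each of them carries one cyano group. On the right stands one molecule, `CC(=O)[C@:4]1(C)[N:5]=[N:2][C:1](C#N)=[C:6]1C#N`, a neutral ring of five atoms running C4, N5, N2, C1, C6 and back to C4. Nothing is cut apart: C4-N5 drops to a single bond, C6-C1 is triple on the left and double on the right, and the formal charges on N5 and N2 are gone. C4 now has four single bonds, to the methyl carbon, the acetyl carbon, N5 and C6, and the drawing gives it a defined configuration. The two cyano groups sit on neighbouring ring carbons, with C1 next to N2 and C6 next to C4.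

By reaction energy is meant the difference between the separate, relaxed molecules of the two sides; the geometries come from B3LYP-D3(BJ)/def2-SVP and stay the same at both levels; the energies are electronic, in the gas phase. This step's reaction energy is -41.7 kcal/mol at B3LYP-D3(BJ)/def2-SVP and -37.3 kcal/mol at B3LYP-D3(BJ)/def2-TZVP: the reaction energy shifts by +4.4 kcal/mol. Among the 479 steps counted for this class, the same change of level shifts the reaction energy by +5.4 kcal/mol in the median, by +4.5 kcal/mol to +7.5 kcal/mol in eight of ten; this step is among those counted and lies under that span. On a further step of the class, the reaction energy at B3LYP-D3(BJ)/def2-TZVP is estimated as the one at B3LYP-D3(BJ)/def2-SVP plus 5.4 kcal/mol, give or take 2.1 kcal/mol, as far as that span reaches from the median; what the margin covers is the shift's spread among the counted steps, not the error of either level. Worked on this step, -41.7 kcal/mol plus 5.4 kcal/mol makes -36.3 kcal/mol, against -37.3 kcal/mol at B3LYP-D3(BJ)/def2-TZVP; the two values lie 1.0 kcal/mol apart, inside the margin; a step beyond the span's end nearer the median can still lie inside the margin, which is the span's longer side. This step's reaction energy is better taken from ωB97M-V/def2-TZVP, which on the same geometries gives -49.3 kcal/mol.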